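`[BH3-:9][NH3+:5].C[C@H](F)[CH:2]=[O:6]>>[BH2:9][NH2:5].C[C@H](F)[CH2:2][OH:6]`

`[BH3-:9][NH3+:5].C[C@H](c1ccc(Br)cc1)[CH:2]=[O:6]>>[BH2:9][NH2:5].C[C@H](c1ccc(Br)cc1)[CH2:2][OH:6]`

The two reactions shown share their class: either one, taken from left to right as drawn, is a transfer of two hydrogens from an amine borane to a carbonyl group.

Both reactions start from the same amine borane, with B9 bonded to N5, H9 among the hydrogens on B9 and H5 among those on N5; as drawn, it has a negative formal charge on B9 and a positive one on N5. Both also end in the same boron-nitrogen molecule, neutral as drawn. The second molecule on the left-hand side of the fluoro member and of the 4-bromophenyl member is an aldehyde, with C2 double-bonded to O6; the right-hand side of each has the corresponding alcohol. Two bonds are new on the right-hand side of both reactions: H5-O6 forms, and H9-C2 forms. Two are gone: H5-N5 breaks, and B9-H9 breaks. C2-O6 drops to a single bond. The one group that is changed is a fluorine atom in the fluoro member and a 4-bromophenyl ring in the 4-bromophenyl member. On both sides of each reaction, this group stands on the carbon next to C2, and so on no atom whose bonds change.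

Only the level changes; the reaction energies stay electronic and in the gas phase; lower means more negative or less positive, and a lower member is named only where the two differ by more than 1.0 kcal/mol; the same structures, those optimised at B3LYP-D3(BJ)/def2-SVP, are used at both levels; right-hand side less left-hand side, taken between the separate, relaxed molecules of the two sides: that is either member's reaction energy.

For the reaction energy at B3LYP-D3(BJ)/def2-SVP the calculation returns -26.3 kcal/mol for the fluoro member and -22.6 kcal/mol for the 4-bromophenyl member; the difference comes to 3.7 kcal/mol, and the lower value belongs to the fluoro member.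

The fluoro member has a reaction energy of -26.7 kcal/mol at B3LYP-D3(BJ)/def2-TZVP, the 4-bromophenyl member one of -23.2 kcal/mol; the fluoro member's reaction energy is the lower of the two, by 3.5 kcal/mol.

The 4-bromophenyl member's reaction energy less the fluoro member's equals the energy of an exchange on paper, in which the 4-bromophenyl member's reaction runs forwards and the fluoro member's backwards.

The fluoro member's reaction energy shifts by -0.4 kcal/mol between B3LYP-D3(BJ)/def2-SVP and B3LYP-D3(BJ)/def2-TZVP; the 4-bromophenyl member's shifts by -0.6 kcal/mol; with its sign, the difference is +3.7 kcal/mol before and +3.5 kcal/mol after the change, 0.2 kcal/mol apart.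

In this class, where 271 pairs of 249 reactions are counted, 0.4 kcal/mol is the median size of a difference's change, 0.5 kcal/mol that of a reaction energy's shift; in eight pairs out of ten the change is 1.0 kcal/mol or less; 198 pairs can be ranked at B3LYP-D3(BJ)/def2-SVP, and at B3LYP-D3(BJ)/def2-TZVP the ranking is unchanged in 187, reversed in none and lost, as too close, in 11; this pair was itself counted.

On a further pair from this class, take the difference at B3LYP-D3(BJ)/def2-TZVP to be its value at B3LYP-D3(BJ)/def2-SVP: within 1.0 kcal/mol of that value eight times out of ten; in 187 of the 198 ranked pairs the lower member stays the same; for a single reaction energy the median shift is 0.5 kcal/mol, above the difference's 0.4 kcal/mol yet under two times that; the accuracy of either level is not what these counts test.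

In this pair the difference changes by 0.2 kcal/mol, within the rule's 1.0 kcal/mol; the fluoro member stays the lower member, at B3LYP-D3(BJ)/def2-SVP and at B3LYP-D3(BJ)/def2-TZVP.

How often such an estimate holds was counted on some computed cases of the class; for further cases it may hold less often.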